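`[H]/[N:6]=[C:7](/[CH:2]=[N:4]/O)[NH:9]C`

N9-N4 has to be made and N9-C7 broken in `[H]/[N:6]=[C:7](/[CH:2]=[N:4]/O)[NH:9]C>>C[NH:9][N:4](O)[CH:2]=[C:7]=[NH:6]`. The steps of one class all share one pattern of changing bonds between the same elements; in this step a nitrogen-nitrogen bond forms, a carbon-nitrogen bond breaks, a carbon-carbon single bond becomes a double bond and a carbon-nitrogen double bond becomes a single bond; the members are steps that start from one molecule, taken from a public data set and computed anew. In the steps of one class the same bonds change and the same ones share an atom; the members have at most 9 non-hydrogen atoms.

What does the reactant hold at these atoms? It is an open chain with C7 as its branching carbon, and C7 has three neighbours. N6 is joined to C7 by a double bond and bears one hydrogen. N9 is joined to C7 by a single bond and bears one hydrogen and a methyl group. C2 is joined to C7 by a single bond, bears one hydrogen, and has a double bond to N4. N4 bears a hydroxyl group.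

Which bonds change in the drawing? N9-C7 breaks and N9-N4 forms as a new bond, with N9 as the atom shared by the two. C7-C2 rises to a double bond, and C2-N4 drops to a single bond.

What is new in the product? N4 now bears three single bonds, to N9, to C2 and to the hydroxyl oxygen. C7 now bears two double bonds, to C2 and to N6, and the chain ends in that cumulated unit of C2, C7 and N6.

What shape do the reacting atoms take at the saddle point? Four of the five labelled atoms form a ring there, and the other labelled atom lies outside it.

Measured from the minimum at the reactant end of the path, the two barriers share one level, B3LYP-D3(BJ)/def2-SVP, which also gave geometries and harmonic frequencies; the gas counts as ideal, 1 atm, 298.15 K; in this class one molecule passes through the saddle point. From electronic to Gibbs free energy a barrier adds three changes: zero-point energy, thermal enthalpy, and entropy times minus the temperature. For this step the calculation gives 86.5 kcal/mol in electronic energy and 85.6 kcal/mol in free energy: its correction is -0.9 kcal/mol. Four in five of 56 counted steps of the class show a correction from -2.5 kcal/mol to -0.6 kcal/mol, median -1.5 kcal/mol; this step's correction lies inside that range. To estimate a further step of this class, take 1.5 kcal/mol off its electronic barrier and expect to be within 1.0 kcal/mol, as for at least four in five counted steps. Here: 86.5 kcal/mol less 1.5 kcal/mol leaves 85.0 kcal/mol, against 85.6 kcal/mol computed: 0.6 kcal/mol apart, inside the margin.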